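How far does the barrier of this step differ from level to level when the structures stay the same?

Begin with the ring of reacting atoms: at the saddle point of `C=C[C:6]#[N+:7][O-:5].CC[C:9](C(F)F)=[O:2]>>C=C[C:6]1=[N:7][O:5][C@:9](CC)(C(F)F)[O:2]1`, C6, N7, O5, C9 and O2 form a ring of five atoms. The step drawn here, read from left to right, is a 1,3-dipolar cycloaddition of a nitrile oxide to a carbonyl group. Walk round that ring and you can read the bond changes off the drawing. Two bonds form, C6-O2 and O5-C9. C6 carries the vinyl group and is drawn triply bonded to N7 on the left of the arrow, and on the right C6-N7 is drawn double. O2-C9 drops to a single bond. C9 bears the ethyl group and the difluoromethyl group, and on the right it has four single bonds.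

Now to your question. The saddle point and the minima on both sides were optimised at B3LYP-D3(BJ)/def2-SVP, and each other level here is a single point on those structures. How high is the barrier at the level of the geometry, and what do the other levels give for it? What does each say about the reaction energy?

Energies are given in electronic energy at B3LYP-D3(BJ)/def2-SVP in the gas phase and a barrier is counted from the separated molecules, unless something else is named. The geometry's own level yields a barrier of 6.1 kcal/mol in electronic energy above the separated molecules at B3LYP-D3(BJ)/def2-SVP in the gas phase. The reaction energy there comes out as a -36.1 kcal/mol reaction energy in electronic energy between the separate, relaxed molecules of the two sides at B3LYP-D3(BJ)/def2-SVP in the gas phase.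

Take first the level that keeps the basis set and uses another functional. It delivers a barrier of 9.5 kcal/mol in electronic energy above the separated molecules at ωB97X-D/def2-SVP//B3LYP-D3(BJ)/def2-SVP in the gas phase. For the reaction energy, the same single point has a -41.2 kcal/mol reaction energy in electronic energy between the separate, relaxed molecules of the two sides at ωB97X-D/def2-SVP//B3LYP-D3(BJ)/def2-SVP in the gas phase. In electronic energy in the gas phase, the change from B3LYP-D3(BJ)/def2-SVP to ωB97X-D/def2-SVP//B3LYP-D3(BJ)/def2-SVP raises the barrier, counted from the separated molecules, by 3.4 kcal/mol.

Two levels remain, and they share one basis set, a different one from the geometry's. Of these two, the first gives a barrier of 9.4 kcal/mol in electronic energy above the separated molecules at PBE0-D3(BJ)/def2-TZVP//B3LYP-D3(BJ)/def2-SVP in the gas phase. Its reaction energy comes out as a -39.0 kcal/mol reaction energy in electronic energy between the separate, relaxed molecules of the two sides at PBE0-D3(BJ)/def2-TZVP//B3LYP-D3(BJ)/def2-SVP in the gas phase. In electronic energy in the gas phase, the change from B3LYP-D3(BJ)/def2-SVP to PBE0-D3(BJ)/def2-TZVP//B3LYP-D3(BJ)/def2-SVP raises the barrier, counted from the separated molecules, by 3.3 kcal/mol.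

The last level brings a barrier of 11.5 kcal/mol in electronic energy above the separated molecules at M06-2X/def2-TZVP//B3LYP-D3(BJ)/def2-SVP in the gas phase. Beside it stands a -41.1 kcal/mol reaction energy in electronic energy between the separate, relaxed molecules of the two sides at M06-2X/def2-TZVP//B3LYP-D3(BJ)/def2-SVP in the gas phase. In electronic energy in the gas phase, the change from B3LYP-D3(BJ)/def2-SVP to M06-2X/def2-TZVP//B3LYP-D3(BJ)/def2-SVP raises the barrier, counted from the separated molecules, by 5.4 kcal/mol.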